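Which bonds change in `c1cncc(-[c:11]2[n:9][n:10][cH:7][n:4][n:6]2)c1.[CH:1]#[CH:5]>>c1cncc([C@@:11]23[N:9]=[N:10][C@@H:7]([N:4]=[N:6]2)[CH:5]=[CH:1]3)c1`, and what barrier does this step have? As drawn, from left to right, this step is a Diels-Alder reaction of an azine with an alkyne. C11 carries a pyridyl group, bonded through the ring carbon meta to the pyridine nitrogen, and C7 carries one hydrogen. C11 and C7 stand opposite each other in the six-membered ring of `c1cncc(-[c:11]2[n:9][n:10][cH:7][n:4][n:6]2)c1`, whose other four atoms are the nitrogens N9, N10, N4 and N6. The alkyne `[CH:1]#[CH:5]` has one hydrogen on each of C1 and C5 and no other group. Two bonds form, C11-C1 and C7-C5, and they link the ends of the alkyne to the two opposite ring carbons. C1-C5, drawn triple, drops to a double bond. C11-N6, C11-N9, N4-C7 and N10-C7 each drop to a single bond, while N6-N4 and N9-N10 each rise to a double bond. What is new in `c1cncc([C@:11]23[CH:1]=[CH:5][C@H:7]([N:4]=[N:6]2)[N:10]=[N:9]3)c1` is a bicyclic skeleton: C11 and C7 are bridgeheads with three two-atom bridges between them, and each has four single bonds, C11 one of them to its pyridyl group and C7 one to its hydrogen. Counted from the separated molecules: electronic energies, gas phase, geometries from B3LYP-D3(BJ)/def2-SVP throughout. 21.4 kcal/mol at B3LYP/def2-SVP, 14.2 kcal/mol at B3LYP-D3(BJ)/def2-SVP: this step's barrier moves by -7.2 kcal/mol between the two. The moves of 182 steps computed alike in its class have the median -9.1 kcal/mol; eight of ten moves range from -10.9 kcal/mol to -7.2 kcal/mol: this step lies at the upper edge of that span. For a next step of this class computed alike, add the class's median to its barrier at B3LYP/def2-SVP and allow 1.9 kcal/mol either way for the barrier at B3LYP-D3(BJ)/def2-SVP: the sum lay that near in eight of ten or more of the steps counted. Before anything is added, this step's two barriers stand 7.2 kcal/mol apart; the sum with the median, 12.3 kcal/mol, is 1.9 kcal/mol off, within the allowance. The 182 steps counted include this step.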